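In `CC(=O)[C:3]1=[CH:8][C@H:7]2[CH2:4][CH2:9][C@@H:11]1[C:6](C#N)=[C:5]2C#N>>CC(=O)[c:3]1[cH:8][cH:7][c:5](C#N)[c:6](C#N)[cH:11]1.[CH2:4]=[CH2:9]` the bonds that have to break are C7-C4 and C11-C9. Both are plain single bonds in the reactant, and each ties a ring-junction carbon, C7 or C11, to one end of the two-carbon bridge made of C4 and C9. The step drawn here, read from left to right, is a retro-Diels-Alder loss of an alkene from a bicyclooctadiene to an arene.

Reading the drawing the way a synthetic chemist reads it, the reactant `CC(=O)[C:3]1=[CH:8][C@H:7]2[CH2:4][CH2:9][C@@H:11]1[C:6](C#N)=[C:5]2C#N` is a bicycle of eight ring carbons, with three two-carbon bridges running between C7 and C11. One bridge is the saturated pair C4 and C9, two methylene carbons that carry only hydrogens. The second bridge is C3 and C8, joined by a double bond. The third is C5 and C6, also joined by a double bond.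

No bond is drawn as forming between separate atoms. With the two single bonds gone, C4 and C9 leave as ethene, `[CH2:4]=[CH2:9]`, and C9-C4 rises to a double bond. The other six carbons, C3, C8, C7, C5, C6 and C11, already make up a six-membered ring in the reactant, and that ring comes out as the arene `CC(=O)[c:3]1[cH:8][cH:7][c:5](C#N)[c:6](C#N)[cH:11]1`. Inside it, C7-C8, C7-C5, C3-C11 and C11-C6 start as single bonds and gain double-bond character, while C8-C3 and C6-C5 start as double bonds and give up double-bond character.

Now the groups. C3 carries an acetyl group, and C8 carries one hydrogen. C5 and C6 each carry a cyano group. C7 and C11, the two carbons that part from the bridge, each carry one hydrogen, and they keep it in the arene. Their neighbours differ. C7 stands between C8, with its hydrogen, and C5, with a cyano group. C11 stands between C3, with the acetyl group, and C6, with a cyano group. The breaking bond C11-C9 therefore starts from a carbon with a substituted ring neighbour on each side, and C7-C4 starts from a carbon with one substituted neighbour and one bearing hydrogen. At the bridge end, C4 and C9 are alike. In the arene the two cyano groups are adjacent, the one on C6 meta and the one on C5 para to the acetyl group on C3.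

Counted from the minimum at the reactant end of the path, the energies are electronic, at B3LYP-D3(BJ)/def2-SVP in the gas phase; how far a bond has come is measured by the share made of its change in Wiberg bond order from end to end of the path. 30.8 kcal/mol is the barrier, +2.1 kcal/mol the reaction energy. The saddle point in numbers: C7-C4 2.16 Å (bond order 0.43) and C11-C9 2.09 Å (bond order 0.47). 53%: so far, on the mean, the two breaking bonds have come at the saddle point; over 125 steps of the class, computed alike, the median is 51%, and the middle eight tenths run from 49% to 53%: this step lies at the upper edge of that span, within a point of its end. Halved at the median of their reaction energies, -4.9 kcal/mol, these steps show a median of 50% at the saddle points of the more downhill half and of 52% in the other half: in this class the bonds have come less far at the saddle points of the more downhill steps; this step is of the less downhill half. Three classes computed alike, in the order of their median reaction energies, each with that median and with the median of how far the bonds have come at its saddle points: a loss of carbon dioxide from a dioxazolone to an isocyanate (the Lossen type), 259 steps: -46.1 kcal/mol, 45%; a retro-Diels-Alder loss of dinitrogen from a 3,6-dihydropyridazine to a diene, 337 steps: -31.5 kcal/mol, 39%; this step's class, 125 steps: -4.9 kcal/mol, 51%. A next step of this step's class has 2 points to allow for around the class's median: eight of ten or more of its steps keep within that; less far the more downhill that next step is.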